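`Br[C:2]([CH:6]=[CH2:8])=[CH2:9].CCC[CH:1]=[O:3]`

The diene carries a bromine atom on the inner carbon C2. C2 is bonded to the methylene end C9 and to C6, and C6 is bonded to the other methylene end, C8. The aldehyde carries a propyl chain on its carbonyl carbon C1, and O3 is the carbonyl oxygen. The two partners react as `Br[C:2]([CH:6]=[CH2:8])=[CH2:9].CCC[CH:1]=[O:3]>>CCC[C@@H:1]1[CH2:8][CH:6]=[C:2](Br)[CH2:9][O:3]1`. The step drawn here, read from left to right, is a hetero-Diels-Alder reaction of a diene with a heterodienophile. The new bonds C8-C1 and C9-O3 close a ring of six atoms in the drawn product, which holds the bromine on C2 and the propyl chain on C1. C1-O3, C8-C6 and C2-C9 each drop to a single bond, and C6-C2 rises to a double bond.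

From the structures one would expect a sluggish step. The forecaster reasoned that a plain aliphatic aldehyde would be a poor dienophile without an acid to polarize it. It also expected the bromine to pull electron density inductively and to give little conjugative help. The forecaster concluded that the frontier orbital match would be mediocre and that the barrier would stand on the high side for a pericyclic step. For the overall energy, the forecaster reasoned that two pi bonds would be traded for two sigma bonds and that the diene conjugation would be lost. It expected a downhill trade that should pay less than an all-carbon cycloaddition because the carbon-oxygen pi bond given up should be strong against the sigma bond gained.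

Energies are given in electronic energy at ωB97M-V/def2-TZVP//B3LYP-D3(BJ)/def2-SVP in the gas phase and a barrier is counted from the separated molecules, unless something else is named. The transition state of the calculation is endo with the propyl chain as reference group, and its reacting atoms form a ring of six atoms. The calculation finds a barrier that comes to 27.5 kcal/mol in electronic energy above the separated molecules at ωB97M-V/def2-TZVP//B3LYP-D3(BJ)/def2-SVP in the gas phase. On the height of the saddle point: the blind forecast of 30.0 kcal/mol for the barrier in electronic energy above the separated molecules at ωB97M-V/def2-TZVP//B3LYP-D3(BJ)/def2-SVP in the gas phase was 2.5 kcal/mol too high.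

A second starting point is the complex that the two partners form. That choice gives a barrier that comes to 29.8 kcal/mol in electronic energy above the complex of the two partners at ωB97M-V/def2-TZVP//B3LYP-D3(BJ)/def2-SVP in the gas phase. Counted from the complex of the two partners the barrier in electronic energy at B3LYP-D3(BJ)/def2-SVP in the gas phase is 3.1 kcal/mol higher than counted from the separated molecules. One caution: in a basis of this size each partner borrows the other's basis functions once the two are close, which lowers the complex and the transition state by a few kcal/mol against the separated molecules (basis-set superposition).

The next thing to vary is the level of theory, with the geometries kept. On the geometries optimised at B3LYP-D3(BJ)/def2-SVP, the saddle point's and those of the minima on both sides, the barrier in electronic energy above the separated molecules in the gas phase comes to 22.4 kcal/mol at B3LYP-D3(BJ)/def2-SVP, 24.0 kcal/mol at M06-2X/6-31G(d), 27.6 kcal/mol at M06-2X/def2-TZVP, 28.4 kcal/mol at ωB97X-D/def2-TZVP and 27.5 kcal/mol at ωB97M-V/def2-TZVP. Taken one at a time, going from B3LYP-D3(BJ)/def2-SVP to M06-2X/6-31G(d)//B3LYP-D3(BJ)/def2-SVP, in electronic energy in the gas phase, raises the barrier, counted from the separated molecules, by 1.6 kcal/mol. Next, going from B3LYP-D3(BJ)/def2-SVP to M06-2X/def2-TZVP//B3LYP-D3(BJ)/def2-SVP, in electronic energy in the gas phase, raises the barrier, counted from the separated molecules, by 5.2 kcal/mol. Likewise, going from B3LYP-D3(BJ)/def2-SVP to ωB97X-D/def2-TZVP//B3LYP-D3(BJ)/def2-SVP, in electronic energy in the gas phase, raises the barrier, counted from the separated molecules, by 6.0 kcal/mol.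

Continuum media come last. The barrier, counted from the separated molecules, rises by 1.6 kcal/mol on the way from the gas phase into a conductor-like polarizable continuum model of acetonitrile, at B3LYP-D3(BJ)/def2-SVP, in electronic energy. Next, the barrier, counted from the separated molecules, moves by 0.8 kcal/mol on the way from the gas phase into the SMD (solvation model based on density) continuum model of acetonitrile, at B3LYP-D3(BJ)/def2-SVP, in electronic energy: the two values count as about the same. Then the barrier, counted from the separated molecules, moves by 0.8 kcal/mol on the way from the gas phase into a conductor-like polarizable continuum model of toluene, at B3LYP-D3(BJ)/def2-SVP, in electronic energy: the two values count as about the same. Finally, the barrier, counted from the separated molecules, moves by 0.4 kcal/mol on the way from the gas phase into the SMD (solvation model based on density) continuum model of toluene, at B3LYP-D3(BJ)/def2-SVP, in electronic energy: the two values count as about the same.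

The step leads to the ring product. The step has a reaction energy that comes to -28.2 kcal/mol in electronic energy between the separate, relaxed molecules of the two sides at ωB97M-V/def2-TZVP//B3LYP-D3(BJ)/def2-SVP in the gas phase. The blind forecast of -17.0 kcal/mol for the reaction energy in electronic energy between the separate, relaxed molecules of the two sides at ωB97M-V/def2-TZVP//B3LYP-D3(BJ)/def2-SVP in the gas phase was 11.2 kcal/mol too high. The path has a reaction energy that comes to -24.4 kcal/mol in electronic energy between the minima at the two ends of the path at ωB97M-V/def2-TZVP//B3LYP-D3(BJ)/def2-SVP in the gas phase. The path also has a reaction energy that comes to -23.1 kcal/mol in electronic energy between the minima at the two ends of the path at B3LYP-D3(BJ)/def2-SVP in the gas phase.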